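`N#C[C@@H:3]1[C:2](=O)[CH:7]=[C:5]1c1ccc(C(F)(F)F)cc1`

Which bonds have to be made and broken among the labelled atoms C2, C3, C5 and C7 in `N#C[C@@H:3]1[C:2](=O)[CH:7]=[C:5]1c1ccc(C(F)(F)F)cc1>>N#C/[CH:3]=[C:5](/c1ccc(C(F)(F)F)cc1)[CH:7]=[C:2]=O`? The step drawn here, read from left to right, is an electrocyclic ring opening of a cyclobutenone to a vinylketene.

The left-hand molecule is a cyclobutenone, a four-membered carbon ring with a ketone in it. Going round the ring as drawn, C2 is the carbonyl carbon, joined to its oxygen by a double bond and to C3 and C7 by single bonds. C3 is the one saturated ring carbon: it carries a hydrogen and a cyano group, and it is the stereocentre of the molecule. C7 carries a hydrogen and is joined to C5 by the ring double bond. C5 carries a benzene ring, and that benzene ring bears a trifluoromethyl group para to C5. The cyano group, the trifluoromethyl group and the carbonyl oxygen keep their connections in the drawing.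

Nothing new has to be joined: the drawing holds no bond between atoms that were apart at the start. C2-C3 breaks, and that opens the ring. C7-C5 drops to a single bond. C2-C7 rises to a double bond, and C5-C3 rises to a double bond. The product is an open chain with its carbons in the order C3, C5, C7, C2. C2 now bears two double bonds, one to oxygen and one to C7, and this is the ketene end. C3 now bears its hydrogen and cyano group on a double bond to C5, with the cyano group trans to the benzene ring across that bond, so the stereocentre at C3 is gone.

B3LYP-D3(BJ)/def2-SVP, gas phase, for energies, geometries and harmonic frequencies alike; in this class one molecule passes through the saddle point, and both barriers count from the minimum at the reactant end of the path. The energy that vibrations keep at absolute zero, the zero-point energy, differs between starting point and saddle point: that difference is added. This reaction's barrier: 21.2 kcal/mol in electronic energy, 19.8 kcal/mol with zero-point energy; the correction is -1.4 kcal/mol. Four in five of 96 counted reactions of the class show a correction from -1.8 kcal/mol to -1.4 kcal/mol, median -1.6 kcal/mol. A margin of 0.2 kcal/mol around the electronic barrier less 1.6 kcal/mol took in at least four in five of these reactions: keep it for a further reaction. 21.2 kcal/mol less 1.6 kcal/mol leaves 19.6 kcal/mol; computed: 19.8 kcal/mol; the gap, 0.2 kcal/mol, lies inside the margin.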